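A: What happens along the path of this step, `C/[N:7]=[CH:5]/[N-:6][N+:3]#[C:9]c1ccc(C(F)(F)F)cc1>>C[n:7]1[cH:5][n:6][n:3][c:9]1-c1ccc(C(F)(F)F)cc1`, and how high is its barrier?

B: Let us begin with the bonds that have to be made and broken. C9-N7 is the bond that forms, and no bond is drawn as breaking. Read the chain on the left in order. N7 carries the methyl group and is double-bonded to C5. C5 holds a hydrogen and is joined to N6, which bears the negative charge. N6 is joined to N3, which bears the positive charge. N3 is triple-bonded to C9, and C9 carries the benzene ring with the trifluoromethyl group.

Now read the right side. N7 still carries its methyl group, C9 still carries its benzene ring, and the new bond ties these two atoms to each other. N7, C5, N6, N3 and C9 now stand in one ring. That ring has five members, and the drawing shows no formal charges on it. C9-N3, C5-N7 and N6-C5 are parts of the new ring as well.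

As drawn, from left to right, this step is a ring closure of an N-imidoyl nitrile imine to a 4H-1,2,4-triazole.

With the structures in hand, we can walk along the path, and a few conventions come in here. Here the level is B3LYP-D3(BJ)/def2-SVP in the gas phase, energies are told in electronic energy and a barrier is measured from the minimum at the reactant end of the path, save where something else is named. For the bonds, by bond order is meant the Wiberg bond order in the IAO basis, by charge the IAO charge. The path has a single stage.

Where does the transition state lie? The transition state lies at 18% of the stretch of the path in which the bonds change.

And how far has the forming bond come at that place? At the transition state the forming bond stands at 12% of its change in bond order; under 40% counts as early and over 60% as late, so it is early; the per cent of the stretch measures something else, the place on the way.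

How high is that transition state? The climb in the calculation comes out as a 5.9 kcal/mol barrier at B3LYP-D3(BJ)/def2-SVP in the gas phase, in electronic energy, above the minimum at the reactant end of the path. Beside it stands a 4.7 kcal/mol barrier at ωB97M-V/def2-TZVP//B3LYP-D3(BJ)/def2-SVP in the gas phase, in electronic energy, above the minimum at the reactant end of the path.

Now take C9 and N7 and look at the distance between them: the point at 24% of the stretch of the path in which the bonds change has an electronic energy at B3LYP-D3(BJ)/def2-SVP in the gas phase of 5.8 kcal/mol above the minimum at the reactant end of the path, with 2.39 Å for C9-N7 (bond order 0.23).

Where along the stretch does C9-N7 reach the midpoint of its change? C9-N7 is half changed at 57% of the stretch of the path in which the bonds change.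

Then keep your eye on N7 and C9 again: the point at 100% of the stretch of the path in which the bonds change has an electronic energy at B3LYP-D3(BJ)/def2-SVP in the gas phase of 36.9 kcal/mol below the minimum at the reactant end of the path, with 1.47 Å for C9-N7 (bond order 1.13).

From the point at 100% of that stretch the energy has 15.5 kcal/mol yet to fall to the minimum at the product end of the path. For the step as a whole, the calculation gives a -52.4 kcal/mol reaction energy at B3LYP-D3(BJ)/def2-SVP in the gas phase, in electronic energy, between the minima at the two ends of the path. B3LYP-D3(BJ)/def2-SVP puts this step's reaction energy too high: on the same geometries ωB97M-V/def2-TZVP gives -61.3 kcal/mol.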